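How high is the barrier of the step `N#Cc1ccc(/[N:6]=[CH:7]/[CH:9]=[CH:8]\[CH3:4])cc1>>N#Cc1ccc([NH:6]/[CH:7]=[CH:9]\[CH:8]=[CH2:4])cc1`, and what does its transition state look like?

At first sight of the structures the forecaster reasoned that the cis double bond would hold the methyl group within reach of the imine nitrogen. Read off the drawing, C4 is the methyl carbon at one end of the chain, and N6 is the imine nitrogen at the other end. Between them lie C8, C9 and C7. N6 also carries a benzene ring with a cyano group para to it, and this ring appears unchanged on both sides of the arrow. H4-C4 breaks and H4-N6 forms. In the same step C7-N6 drops to a single bond, C9-C7 rises to a double bond, C8-C9 drops to a single bond and C4-C8 rises to a double bond. The step drawn here, read from left to right, is a [1,5] sigmatropic shift of hydrogen from a methyl group, cis to the imine carbon and facing the lone pair of nitrogen, to the nitrogen of a 1-azadiene, giving a dienamine.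

The forecaster pictured H4, C4, C8, C9, C7 and N6 as one cyclic array at the transition state. The forecaster reasoned that the hydrogen would have to cross a fairly long gap inside a constrained array, and that this gap would be the main cost. The forecaster argued that an electronegative nitrogen with an available lone pair should lower that cost somewhat against an all-carbon case. The forecaster thought that a carbon-hydrogen bond of a methyl group beside a double bond would weaken more easily than an unactivated alkyl one. The forecaster concluded with one figure for the barrier.

The shape of the transition state was argued from the two ends of the step. The forecaster reasoned that the ring would conjugate with the carbon-nitrogen double bond in the reactant. The forecaster thought that the nitrogen lone pair of the product would donate into both the diene and the electron-poor ring. It expected the step to come out roughly thermoneutral. The forecaster concluded that such a step should have a central transition state with the hydrogen about midway. It expected both bonds to H4 to be stretched beyond their equilibrium lengths to a comparable extent, and it guessed a separate length for each.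

The setting, unless another is named: electronic energy, B3LYP-D3(BJ)/def2-TZVP//B3LYP-D3(BJ)/def2-SVP, the gas phase, with a barrier measured from the minimum at the reactant end of the path. The optimised structure of the transition state has a single imaginary frequency of 1837i cm-1. The path runs in one stage.

Now the barrier. The calculation gives a 26.4 kcal/mol barrier in electronic energy above the minimum at the reactant end of the path at B3LYP-D3(BJ)/def2-TZVP//B3LYP-D3(BJ)/def2-SVP in the gas phase. The blind forecast of 30.0 kcal/mol for the barrier in electronic energy above the minimum at the reactant end of the path at B3LYP-D3(BJ)/def2-TZVP//B3LYP-D3(BJ)/def2-SVP in the gas phase proved 3.6 kcal/mol too high. For the step as a whole the computed figure is a reaction energy that comes to -0.1 kcal/mol in electronic energy between the minima at the two ends of the path at B3LYP-D3(BJ)/def2-TZVP//B3LYP-D3(BJ)/def2-SVP in the gas phase.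

Next come the two bonds to H4, one at a time. The breaking bond starts with H4-C4 at 1.10 Å at the reactant end of the path. The saddle point shows H4-C4 at 1.39 Å at the transition state. The forecast of 1.40 Å for H4-C4 proved 0.01 Å too long, which counts as a hit. Its partner on the other side of the hydrogen comes with H4-N6 at 1.35 Å. The forecast of 1.35 Å for H4-N6 proved exactly right, which counts as a hit. The forming bond settles at H4-N6 at 1.02 Å at the product end of the path.

What do the bonds of the chain look like at that point? The bond orders are of Wiberg's kind, in the IAO basis and the charges are IAO charges, at B3LYP-D3(BJ)/def2-SVP. The chain carries a bond order of 1.36 for C4-C8 at the transition state and a bond order of 1.37 for C9-C7. Next to these stand a bond order of 1.46 for C8-C9 and a bond order of 1.47 for C7-N6.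

How do the charges of the three atoms of the transfer move? The migrating atom goes from H4 with a charge of 0.16 e at the reactant end of the path to H4 with a charge of 0.21 e at the transition state. The atom it leaves goes from C4 with a charge of -0.39 e at the reactant end of the path to C4 with a charge of -0.44 e at the transition state. The atom it joins goes from N6 with a charge of -0.27 e at the reactant end of the path to N6 with a charge of -0.24 e at the transition state.

Which share of the motion belongs to each bond? Of the stretching of the two forming and breaking bonds in the imaginary mode, H4-N6 makes up 53%, and of the stretching of the two forming and breaking bonds in the imaginary mode, H4-C4 makes up 47%.

Finally, how far along the way does the saddle point lie? The two bonds to H4 carry a bond order of 0.43 for H4-N6 at the transition state and a bond order of 0.45 for H4-C4. H4-N6 has covered 48% of the way to its product bond order, and H4-C4 has covered 52% of the way to its product bond order. The two forming and breaking bonds have made 50% of their change in bond order on average. The blind forecast that the transition state would be central holds: the saddle point is central.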